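The forecaster had before it only the drawn structures, the bonds that change between them, and the question asked; it had no geometry of the saddle point and no energy. The reactants are `O[C:9](O)=[O:4]` and `C=[CH:7][C:2](C)(C)[CH3:3]`, the products `C[C:2](C)=[CH2:3]` and `C=[CH:7][C:9](O)(O)[OH:4]`. Read from these drawings, C7-C9 forms and H3-O4 forms, while C2-C7 breaks and C3-H3 breaks. C2-C3 rises to a double bond, and C9-O4 drops to a single bond. The vinyl carbon C7 is bonded to the quaternary carbon C2 in the reactant and to C9 in the product. H3 sits on the methyl carbon C3 in the reactant and on O4 in the product. The reacting atoms form a ring of six atoms at the transition state.

On the height of the barrier, the forecaster reasoned that the carbonyl carbon would be a poor electrophile, since its two hydroxyl groups should donate into it and that stabilisation would be given up in the product. It thought a vinyl group a reluctant migrating group, because carbanion-like character would have to sit on an unsaturated carbon, but this was a mistake: an unsaturated carbon bears such character better than a saturated one. The forecaster argued that the two methyl groups on the quaternary carbon should help by supporting cationic character there. The forecaster judged that unactivated transfers of this sort should cost a great deal of energy, and that attraction between the partners would offset this only slightly. On the geometry, it expected the bond from the quaternary carbon to the vinyl carbon to be heavily stretched. The new bond from the vinyl carbon to the carbonyl carbon should, in the forecaster's view, be fairly advanced. The forecaster concluded that a saddle point with one of these largely broken and the other well formed would be late.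

The RGD1 data set gives the saddle point and the energies: electronic energies at B3LYP-D3/TZVP in the gas phase, each side as the set optimised it, each molecule on its own. Ours, on the set's geometries, are the bond orders (Wiberg, IAO basis) and the IAO charges, at B3LYP-D3(BJ)/def2-SVP. The set assigned the saddle point to this reaction with a trained classifier, and it reports no path followed from it at a DFT level.

The geometry of the saddle point comes before the energies. For the new carbon-carbon contact the optimised structure has a C7-C9 distance of 1.61 Å at the transition state. On that distance, the forecast of 1.75 Å for C7-C9 was 0.14 Å too long, which counts as a hit. The breaking carbon-carbon bond is the next to ask about, and here the structure shows a C2-C7 distance of 2.11 Å. The forecast of 2.35 Å for C2-C7 was 0.24 Å too long. The two bonds to the hydrogen complete the ring, with a C3-H3 distance of 1.13 Å and an H3-O4 distance of 1.70 Å.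

Lengths alone leave open how far each bond has changed, and the bond orders address this. For the two carbon-carbon bonds, C7-C9 has made 85% of its change in bond order, and C2-C7 has made 60% of its change in bond order. For the two bonds to the hydrogen, C3-H3 has made 19% of its change in bond order, and H3-O4 has made 15% of its change in bond order. Among the forming bonds, the bond order of C7-C9 at the transition state, 0.82, is larger than that of H3-O4, 0.13. Among the breaking bonds, the bond order of C3-H3 at the transition state, 0.79, is larger than that of C2-C7, 0.40. The two bonds that only change their order stand at a bond order of 1.12 for C2-C3 at the transition state and a bond order of 1.31 for C9-O4. Over the ring as a whole, on average the four forming and breaking bonds stand at 45% of their change in bond order. As to the position of the saddle point between the two sides, the blind forecast that the transition state would be late does not hold: this is a central transition state.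

The energies remain. Between the two sides the data set has a reaction energy of 19.1 kcal/mol. For the way back it has a reverse barrier above the separate products that comes to 51.9 kcal/mol. In the forward direction the calculation gives a barrier above the separate reactants that comes to 71.0 kcal/mol. Against this figure, the blind forecast of 82.0 kcal/mol for the barrier was 11.0 kcal/mol too high.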